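`C[Si](C)(C)[C:9]1=[CH:3][CH2:5][S:1](=O)(=O)[CH2:2]1>>C[Si](C)(C)[C:9]([CH:3]=[CH2:5])=[CH2:2].O=[S:1]=O`

`O=[S:1]1(=O)[CH2:5][CH:3]=[CH:9][CH2:2]1>>O=[S:1]=O.[CH2:5]=[CH:3][CH:9]=[CH2:2]`

The pair shown is made of two reactions of a single class: each time, from left to right as drawn, a cheletropic loss of sulfur dioxide from a 3-sulfolene to a diene.

The trimethylsilyl member and the hydrogen member share one set of reacting atoms. On the left-hand side of each stands a single molecule, a five-membered ring of S1, C2, C9, C3 and C5, in which S1 carries two oxygen atoms and a double bond joins C3 and C9. On the right-hand side stand two molecules: sulfur dioxide and an open-chain diene with the carbon sequence C5, C3, C9, C2. Two bonds are gone, C5-S1 and C2-S1, and the ring with them. C5-C3 rises to a double bond, C9-C2 rises to a double bond, and C3-C9 drops to a single bond. The one group that differs stands on C9: the trimethylsilyl member has a trimethylsilyl group there, bound through its silicon atom, and the hydrogen member has a hydrogen atom. On both sides of each reaction the group sits on C9, itself an atom whose bonds change. In the ring, C9 is next to C2, the atom bonded to S1. In the diene, C9 is an inner carbon, next to the methylene end C2.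

For both members the reaction energy is taken between the separate, relaxed molecules of the two sides, right-hand side less left-hand side; two reaction energies within 1.0 kcal/mol of each other are too close to call; otherwise the more negative one is named as the lower; gas phase and electronic energy are common to the four reaction energies; the four numbers rest on the structures optimised at B3LYP-D3(BJ)/def2-SVP.

The trimethylsilyl member's reaction energy at M06-2X/def2-TZVP amounts to 19.7 kcal/mol, the hydrogen member's to 16.5 kcal/mol; the difference comes to 3.2 kcal/mol, and the lower value belongs to the hydrogen member.

Taken at ωB97M-V/def2-TZVP, the reaction energy is 20.3 kcal/mol in the trimethylsilyl member's case and 16.6 kcal/mol in the hydrogen member's: a difference of 3.7 kcal/mol, and the hydrogen member lies lower.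

Subtracting the trimethylsilyl member's reaction energy from the hydrogen member's gives the energy of a formal exchange: the hydrogen member's reaction forwards, the trimethylsilyl member's backwards.

On going from M06-2X/def2-TZVP to ωB97M-V/def2-TZVP the reaction energy of the trimethylsilyl member shifts by +0.6 kcal/mol, the one of the hydrogen member by +0.1 kcal/mol; the difference between the two changes by 0.5 kcal/mol, from -3.2 kcal/mol to -3.7 kcal/mol.

The count for this class covers 438 pairs built from 294 reactions: this change of level shifts a reaction energy by 0.9 kcal/mol and the difference within a pair by 0.2 kcal/mol, median sizes; in eight pairs out of ten the difference changes by at most 0.5 kcal/mol; of 333 pairs with a lower member at M06-2X/def2-TZVP, that member is still the lower at ωB97M-V/def2-TZVP in 314, the other one in none, and the call is too close in 19; the pairs counted for the class include this pair.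

For one more pair from the class, the difference at M06-2X/def2-TZVP is kept as the estimate at ωB97M-V/def2-TZVP, with 0.5 kcal/mol either way covering eight cases out of ten; the ranking is kept in 314 of 333 ranked pairs; one reaction energy alone shifts by 0.9 kcal/mol in the median, at least double the 0.2 kcal/mol of a difference; the accuracy of either level is not what these counts test.

Held against that rule, this pair's difference changes by 0.5 kcal/mol, within the rule's 0.5 kcal/mol; at M06-2X/def2-TZVP as at ωB97M-V/def2-TZVP, the lower reaction energy belongs to the hydrogen member.

How often such an estimate holds was counted on some computed cases of the class; for further cases it may hold less often.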